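`CN(c1nc(N)c(C(=O)N=C(N)N)n[c:4]1[Br:3])C1CCCCC1.[Cu:2]<-1(<-[n]2ccc(C(C)(C)C)cc2-c2cc(cc[n]12)C(C)(C)C)[N:1]1C(CCC1)=O`

Both sides of the step keep the pyrazine ring with its amino group, its acylguanidine and its tertiary amine, which carries a methyl group and a cyclohexyl ring. Both pyridine nitrogens and N1, the lactam nitrogen bonded to the carbonyl carbon, also stay bonded to Cu2. We put the whole step on the board: `CN(c1nc(N)c(C(=O)N=C(N)N)n[c:4]1[Br:3])C1CCCCC1.[Cu:2]<-1(<-[n]2ccc(C(C)(C)C)cc2-c2cc(cc[n]12)C(C)(C)C)[N:1]1C(CCC1)=O>>[Cu:2]<-1(<-[n]2c(-c3cc(cc[n]31)C(C)(C)C)cc(C(C)(C)C)cc2)([c:4]1c(nc(N)c(n1)C(=O)N=C(N)N)N(C1CCCCC1)C)([N:1]1C(=O)CCC1)[Br:3]`.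

What kind of step do we have in front of us? The step is the cleavage of an aryl-halogen bond at a neutral copper complex, an oxidative addition. Which atoms move? On the pyrazine ring, C4 bears Br3 and sits between a ring nitrogen and the carbon that holds the tertiary amine. In the drawing Cu2-C4 and Cu2-Br3 form while C4-Br3 breaks. Both energies and geometries rest on a neural network potential named OrbMol v2. What sits on the metal? At the start Cu2 holds di-tert-butylbipyridine and a deprotonated pyrrolidinone. Each pyridine ring of that bipyridine holds its own tert-butyl group, and the lactam ring has five members.

The drawing leaves us some questions. Do the partners start as one unit or as separate molecules? The two drawn molecules make up one complex at the start. Does the aryl bromide already touch the metal? The aryl halide is not yet bound to Cu2 at the start, and its approach is part of the climb. Which spin state do we work in? The complex was taken as a singlet at all three points.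

Now we follow the shape through the three points. How far does the breaking bond stretch? Before the step C4-Br3 is 1.92 Å, at the saddle point 2.31 Å, after the step 2.96 Å. How far has the metal come toward the ring carbon? At the transition state Cu2-C4 is 2.06 Å, after the step 1.92 Å. And what about the bromine on the metal? Cu2-Br3 is 2.45 Å at the saddle and 2.35 Å after the step. The angle C4-Cu2-Br3 runs from 61° at the saddle to 87° after the step. What happens on the side of the lactam? At the saddle point Cu2-N1 is 1.98 Å, after the step 1.91 Å. At the transition state the angle N1-Cu2-C4 is 90°, after the step 85°.

Then we turn to the energies. OrbMol v2 imitates ωB97M-V/def2-TZVPD; a small network taught at this level on similar steps corrected the electronic energies. The electronic energies hold no zero-point energy. The measure is gas-phase electronic energy, from the starting form, if nothing else is said. What does the way up cost? We write down a climb of 21.6 kcal/mol in electronic energy to the saddle point. The barrier counts from one arrangement and conformer of the partners, and a lower one is not ruled out. Where does the step end? The end lies 13.2 kcal/mol above the start in electronic energy. We add 8.4 kcal/mol in electronic energy for the reverse step. What happens once we turn to free energy? We take 18.6 kcal/mol as the free energy of activation at 298 K and one atmosphere (low modes after Grimme). In free energy at 298 K the end lies at 9.4 kcal/mol against the start. The thermal terms were taken from the potential without the correction. One nitrogen of the chelating ligand is held only loosely by copper once this step has ended.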